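`[CH:6]#[N+:9][CH2-:3].CO[CH:2]=[CH2:1]`

What does it take to form C6-C2 and C3-C1 in `[CH:6]#[N+:9][CH2-:3].CO[CH:2]=[CH2:1]>>CO[C@@H:2]1[CH:6]=[N:9][CH2:3][CH2:1]1`, and what barrier does the step carry? The step drawn here, read from left to right, is a 1,3-dipolar cycloaddition of a nitrile ylide to an alkene. The ylide `[CH:6]#[N+:9][CH2-:3]` has C6, bearing one hydrogen, triple-bonded to N9, which carries the formal positive charge; N9 also bears C3, a methylene with the formal negative charge. The alkene `[CH2:1]=[CH:2]OC` is methyl vinyl ether: C2 bears the methoxy group and one hydrogen, and C1 is the terminal methylene. Two bonds form, C6-C2 and C3-C1, and none is drawn as breaking: C2-C1 drops to a single bond, and the triple bond at C6 becomes a double bond. The product `CO[C@@H:2]1[CH:6]=[N:9][CH2:3][CH2:1]1` holds a new five-membered ring with nitrogen in it and has no formal charges. C2 is now a stereocentre bearing the methoxy group, and C6 is an imine carbon. Counted from the separated molecules: electronic energies, gas phase, geometries from B3LYP-D3(BJ)/def2-SVP throughout. +2.6 kcal/mol: by so much this step's barrier moves from B3LYP-D3(BJ)/def2-SVP, 8.9 kcal/mol, to ωB97M-V/def2-TZVP, 11.5 kcal/mol. The moves of 250 steps computed alike in its class have the median +2.9 kcal/mol; eight of ten moves range from +2.4 kcal/mol to +3.5 kcal/mol: this step lies inside that span. Take what B3LYP-D3(BJ)/def2-SVP gives for the barrier of a next step computed alike, add the class's median, and the result estimates the ωB97M-V/def2-TZVP barrier within an allowance of 0.6 kcal/mol: eight of ten or more of the counted steps lay inside. Before anything is added, this step's two barriers stand 2.6 kcal/mol apart; adding the median gives 11.8 kcal/mol and leaves 0.3 kcal/mol: within the allowance. The 250 steps counted include this step.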